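In `Brc1ccc([CH2:8][C:2][Cl:3])cc1>>Brc1ccc(/[CH:8]=[CH:2]\[Cl:3])cc1` you have to make the bond H8-C2 and break the bond H8-C8. As drawn, from left to right, this step is a 1,2-shift of hydrogen in a singlet carbene.

What is the molecule on the left? It is a carbene, carried on a short chain at a benzene ring. The six-membered ring bears bromine on one carbon and, para to it, the chain, and it is drawn the same on both sides of the arrow. No formal charge is drawn anywhere, on the left or on the right.

The chain has two carbons. C8 is the one joined to the ring, a methylene carbon with four neighbours: H8, a second hydrogen, a ring carbon and C2. C2 is the carbene carbon at the end of the chain. How many neighbours does C2 have? Two: C8 and Cl3, each joined to it by a single line. It carries no hydrogen on the left.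

Which hydrogen changes carbon? H8 does. C8 and C2 are directly bonded, so H8 ends up on the adjacent carbon of the chain. The second hydrogen stays on C8, the bromine stays on the ring, and Cl3 stays on C2, drawn with a single line in both structures.

What is new on the right? H8-C2 is the new bond, and C8-C2 rises to a double bond. C2 bears Cl3 and the former H8, C8 bears its one hydrogen and the ring, and the product is drawn with Cl3 and the ring cis across that double bond.

In this class one molecule passes through the saddle point; level, geometries and harmonic frequencies: B3LYP-D3(BJ)/def2-SVP, gas phase; both barriers count from the reactant at its lowest located minimum. Added here is the change in zero-point energy, the energy that a molecule's vibrations keep even at absolute zero. 9.6 kcal/mol in electronic energy, 8.0 kcal/mol with zero-point energy: a correction of -1.6 kcal/mol. 117 reactions of the class are counted: their median correction is -2.0 kcal/mol, and four of five run from -2.6 kcal/mol to -1.6 kcal/mol. What to try on a further reaction of the class: take off 2.0 kcal/mol, allow a margin of 0.6 kcal/mol; at least four cases in five stayed inside that. What the median correction gives here, 7.6 kcal/mol, misses the computed 8.0 kcal/mol by 0.4 kcal/mol: inside the margin.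

How often such an estimate holds was counted on some computed cases of the class; for further cases it may hold less often.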